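I start with the ring of six reacting atoms at the saddle point of `C/[CH:5]=[CH:1]/[CH:7]=[CH2:6].O=C[C:3](F)=[CH2:4]>>C[C@H:5]1[CH:1]=[CH:7][CH2:6][CH2:4][C@@:3]1(F)C=O`. Going round it, I count C5, C1, C7, C6, C4 and C3.

The step drawn here, read from left to right, is a Diels-Alder reaction.

I read the left side now. C5 carries a methyl group. C3 carries fluorine and a formyl group. C4 and C6 are methylene ends. Two bonds form: C6-C4 and C5-C3. C7-C1 rises to a double bond. C6-C7 drops to a single bond. C1-C5 drops to a single bond. C4-C3 drops to a single bond. The drawn product has a six-membered ring. The transition state is endo, with the formyl group s-cis to the C4-C3 double bond. That settles the structures, and I move on.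

The saddle point and the minima on both sides were optimised at B3LYP-D3(BJ)/def2-SVP. Every other level here is a single point on those geometries. Three questions stay open for me. What does going to each other level do to the barrier? How high is the barrier at each level? What becomes of the reaction energy?

Here the level is B3LYP-D3(BJ)/def2-SVP in the gas phase, energies are told in electronic energy and a barrier is measured from the separated molecules, save where something else is named.

I take the shifts now, one level at a time. I begin with the level that keeps the basis set of the geometry's own level. With B3LYP-D3(BJ)/def2-SVP as the reference, ωB97X-D/def2-SVP//B3LYP-D3(BJ)/def2-SVP gives a barrier, counted from the separated molecules, that is 4.4 kcal/mol higher, in electronic energy in the gas phase. Next I keep that new functional and change the basis set. With B3LYP-D3(BJ)/def2-SVP as the reference, ωB97X-D/def2-TZVP//B3LYP-D3(BJ)/def2-SVP gives a barrier, counted from the separated molecules, that is 8.1 kcal/mol higher, in electronic energy in the gas phase. One more basis set remains on my list. With B3LYP-D3(BJ)/def2-SVP as the reference, ωB97X-D/6-311+G(d,p)//B3LYP-D3(BJ)/def2-SVP gives a barrier, counted from the separated molecules, that is 6.3 kcal/mol higher, in electronic energy in the gas phase.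

That was the shifts. I turn to the barriers themselves, in the same order, starting from the geometry's own level. The calculation gives a barrier that comes to 8.5 kcal/mol above the separated molecules, in electronic energy at B3LYP-D3(BJ)/def2-SVP in the gas phase. The first single point yields a barrier that comes to 12.9 kcal/mol above the separated molecules, in electronic energy at ωB97X-D/def2-SVP//B3LYP-D3(BJ)/def2-SVP in the gas phase. The second one brings a barrier that comes to 16.6 kcal/mol above the separated molecules, in electronic energy at ωB97X-D/def2-TZVP//B3LYP-D3(BJ)/def2-SVP in the gas phase. The third one delivers a barrier that comes to 14.8 kcal/mol above the separated molecules, in electronic energy at ωB97X-D/6-311+G(d,p)//B3LYP-D3(BJ)/def2-SVP in the gas phase.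

The third question is still open, and I keep the same order for it. For the geometry's own level I write down a reaction energy of -44.1 kcal/mol between the separate, relaxed molecules of the two sides, in electronic energy at B3LYP-D3(BJ)/def2-SVP in the gas phase. Next I note a reaction energy of -51.4 kcal/mol between the separate, relaxed molecules of the two sides, in electronic energy at ωB97X-D/def2-SVP//B3LYP-D3(BJ)/def2-SVP in the gas phase. Then comes a reaction energy of -44.2 kcal/mol between the separate, relaxed molecules of the two sides, in electronic energy at ωB97X-D/def2-TZVP//B3LYP-D3(BJ)/def2-SVP in the gas phase. I close with a reaction energy of -46.7 kcal/mol between the separate, relaxed molecules of the two sides, in electronic energy at ωB97X-D/6-311+G(d,p)//B3LYP-D3(BJ)/def2-SVP in the gas phase.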